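A: Start with the groups as drawn: `CCC(=O)[C:2]1=[CH:8][O:9][C:7]1(C)C>>CCC(=O)[C:2]([CH:8]=[O:9])=[C:7](C)C`. On the left, an ethyl ketone group sits on C2, two methyl groups sit on C7, and C8 carries one hydrogen. The reactant holds a four-membered ring with one oxygen in it.

B: What links the ring atoms?

A: C2 is double-bonded to C8, C8 is bonded to O9, O9 to C7, and C7 back to C2.

B: And on the right?

A: The ethyl ketone group stays on C2. C8 and O9 now form an aldehyde group on C2, and C7 with its two methyl groups stands double-bonded to C2. The ring is gone.

B: Which bonds change, then?

A: O9-C7 breaks. C8-C2 drops to a single bond. C2-C7 rises to a double bond, and O9-C8 rises to a double bond.

B: What do we call the step?

A: As drawn, from left to right, this step is a four-electron ring opening of a 2H-oxete.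

B: That leaves the open matters: how far O9-C7 has stretched partway along, where the transition state lies, how high it stands, and how far the breaking bond has changed there. Which conventions do the numbers carry?

A: The bond orders are of Wiberg's kind, in the IAO basis and the charges are IAO charges. Unless something else is named, an energy here is an electronic energy at B3LYP-D3(BJ)/def2-SVP in the gas phase, and a barrier is counted from the minimum at the reactant end of the path.

B: Take O9 and C7 partway along the path. Where do these two atoms stand?

A: In the calculation, once 50% of the stretch of the path in which the bonds change lies behind, the electronic energy at B3LYP-D3(BJ)/def2-SVP in the gas phase has come to 18.7 kcal/mol above the minimum at the reactant end of the path; O9-C7 measures 2.02 Å (bond order 0.49).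

B: At what place on the stretch is the change in O9-C7 at its halfway mark?

A: The calculation has it that O9-C7 has made half of its change by 53% of the stretch of the path in which the bonds change.

B: Where does the transition state lie?

A: On the computed path, the transition state lies at 64% of that stretch. The path has a single stage.

B: How high does that transition state stand?

A: The calculation puts the climb at a 19.7 kcal/mol barrier above the minimum at the reactant end of the path, in electronic energy at B3LYP-D3(BJ)/def2-SVP in the gas phase. A second calculation gives a 23.5 kcal/mol barrier above the minimum at the reactant end of the path, in electronic energy at ωB97M-V/def2-TZVP//B3LYP-D3(BJ)/def2-SVP in the gas phase.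

B: At that transition state, how far has O9-C7 changed in bond order?

A: For this structure, at the transition state the breaking bond stands at 63% of its change in bond order; under 40% counts as early and over 60% as late, so it is late; the per cent of the stretch measures something else, the place on the way.

B: What of O9 and C7 past the transition state?

A: On the computed path, once 98% of the stretch of the path in which the bonds change lies behind, the electronic energy at B3LYP-D3(BJ)/def2-SVP in the gas phase has come to 15.1 kcal/mol above the minimum at the reactant end of the path; O9-C7 measures 2.39 Å (bond order 0.12). At 98% of that stretch the path is not yet at its end: the energy there lies 30.4 kcal/mol above the minimum at the product end of the path. The step comes out with a reaction energy of -15.3 kcal/mol between the minima at the two ends of the path, in electronic energy at B3LYP-D3(BJ)/def2-SVP in the gas phase.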